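`CC(=O)O[C:5]([CH:7]=[CH2:1])=[CH2:3].N#C[C:6](C#N)=[CH2:2]`

The bonds at stake are C1-C6 and C3-C2, in `CC(=O)O[C:5]([CH:7]=[CH2:1])=[CH2:3].N#C[C:6](C#N)=[CH2:2]>>CC(=O)O[C:5]1=[CH:7][CH2:1][C:6](C#N)(C#N)[CH2:2][CH2:3]1`. Both form, and the product as drawn holds a six-membered ring of C1, C7, C5, C3, C2 and C6. C1-C7 drops to a single bond, C5-C3 drops to a single bond, and C6-C2 drops to a single bond. C7-C5 rises to a double bond.

What is changed between the two reactions? The reaction above carries an acetoxy group on C5. The methyl member has a methyl group in that place. Its diene is `[CH2:1]=[CH:7][C:5](=[CH2:3])C`, the acetoxy member's diene is `[CH2:1]=[CH:7][C:5](=[CH2:3])OC(C)=O`, and the other reactant, `[CH2:2]=[C:6](C#N)C#N`, stays the same. C5 takes part in neither new bond. It stands next to C3, one end of C3-C2, and next to C7, which is joined to C1.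

That leaves three open questions. What does this one change do to the barrier? Does it reach one new bond differently from the other? Where does the step end?

The barrier comes up for settling here. For the energies, the setting, unless another is named: electronic energy, ωB97M-V/def2-TZVP//B3LYP-D3(BJ)/def2-SVP, the gas phase, with a barrier measured from the separated molecules. In the calculation, from the methyl member to the acetoxy member the barrier in electronic energy above the separated molecules at ωB97M-V/def2-TZVP//B3LYP-D3(BJ)/def2-SVP in the gas phase goes down by 1.3 kcal/mol, from 12.7 kcal/mol to 11.4 kcal/mol.

Now the transition state of each member, where the reacting atoms form a ring of six atoms. To follow the bonds, note that the bond orders are of Wiberg's kind, in the IAO basis, at B3LYP-D3(BJ)/def2-SVP. Of the two new bonds, C3-C2 is the one with an end next to C5, and C1-C6 is then its counterpart. Which of the two has come further in each member? The calculation finds that C3-C2 is further along than C1-C6 at the transition state of the methyl member, and at the transition state of the acetoxy member, C1-C6 is less advanced than C3-C2.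

How do the two members compare when these changes are set side by side? The two members are about the same in the mean share of their change in bond order that the two forming bonds have made, the share of its change in bond order that C1-C6 has made, the share of its change in bond order that C3-C2 has made and the synchronicity, all at the transition state.

Where on the path does the saddle point lie? In the optimised structures, the transition state is early in both members.

Where does the step end? Each member arrives at its ring product, and the reaction energy in electronic energy between the separate, relaxed molecules of the two sides at ωB97M-V/def2-TZVP//B3LYP-D3(BJ)/def2-SVP in the gas phase for the methyl member, -48.8 kcal/mol, is higher than that for the acetoxy member, -49.9 kcal/mol.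

One reading of the barrier remains. The barrier in electronic energy above the separated molecules at B3LYP-D3(BJ)/def2-SVP in the gas phase for the acetoxy member, 4.4 kcal/mol, is lower than that for the methyl member, 5.7 kcal/mol.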